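The first thought goes to the one new bond in the step as drawn: `C/[C:6](c1ccc(F)cc1)=[NH+:9]\c1ccc(-c2nc(CCl)cc(O)n2)nc1.[cH:8]1[c:1]([nH:4]cc1)C.c1cc(ccc1)OP(Oc1ccccc1)(=O)[O-]>>[NH:9]([C@:6](c1ccc(F)cc1)(C)[C@@H:8]1C=C[NH+:4]=[C:1]1C)c1cnc(-c2nc(cc(O)n2)CCl)cc1.c1ccccc1OP(=O)(Oc1ccccc1)[O-]`. As drawn, the step is an addition of an indole or pyrrole to an iminium ion, with a phosphate beside both. The new bond is C6-C8. In the drawn substrate N9 bears the positive charge and is double-bonded to C6; in the drawn product N4 bears it and is double-bonded to C1. The diphenyl phosphate stands unchanged on both sides of the arrow.

The forecaster expected ring carbon C8 of the pyrrole to attack C6 of the substrate. The forecaster pictured the diphenyl phosphate as a bridge between the hydrogens on N9 and N4. Several features should raise the barrier. C6 would become a quaternary centre, and donation from the aryl ring should reduce its electrophilicity. Tight binding of the iminium hydrogen by the phosphate might quench C6 further. Attack at a beta carbon should be less favourable than attack at the open alpha position, and it would sacrifice the aromatic character of the pyrrole. Other features should lower the barrier. The pyridyl group on N9 should make the iminium more electrophilic, and partners bound together beforehand should limit the entropy cost. The forecaster judged that these opposing features would balance at one figure for the barrier. The forecaster argued that the groups on C6 would keep the forming C6-C8 bond from being much shorter than usual for additions of this type.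

Both energies and geometries were produced by a neural network potential, OrbMol v2. For the energies, gas-phase free energy (low modes treated after Grimme, 298 K, 1 atm) is meant, measured from the reactant-side minimum, if nothing else is said; in that minimum the molecules lie together as one complex. The calculation shows a 22.0 kcal/mol barrier. The blind forecast of 20.5 kcal/mol for the barrier lies 1.5 kcal/mol under the calculated value. The step carries a reaction energy of 16.5 kcal/mol, between the two end minima, where the products lie together as an ion pair. The barrier is that of one starting conformer.

Next come the bonds of the saddle point. The Wiberg bond orders come from GFN2-xTB. Around C6 the computed structure has C6-C8 with a bond order of 0.55 in the transition state next to C6-N9 with a bond order of 1.20. Inside the pyrrole ring the same structure has C8-C1 with a bond order of 1.16 next to C1-N4 with a bond order of 1.48. The new bond appears with C6-C8 measuring 1.59 Å at the product end of the path. The computed saddle point shows a C6-C8 length of 1.88 Å at the saddle. The forecast of 2.10 Å for C6-C8 is 0.22 Å longer than the calculated value. The potential was trained to match ωB97M-V with def2-TZVPD. The energy of the saddle point was raised by four tenths of a kcal/mol, to match DFT on related steps.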